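The question is what barrier the step `[H]/[N:7]=[CH:9]/C.C/[CH:4]=[C:8](\C)N>>C[CH:9]1[NH:7][C:8](C)(N)[CH:4]1C` has at each of two levels of theory on one set of geometries, where it stands among its class, and what allowance that gives for a next step of the class. One molecule is an imine: its N7 carries a hydrogen, and its C9 bears a methyl group and a hydrogen. The other is an enamine: its C8 carries an amino group and a methyl group, and its C4 bears a methyl group and a hydrogen.

The class of this step gathers steps that start from two molecules, drawn from a public data set and recomputed alike, in each of which, as here, a carbon-carbon bond forms, a carbon-nitrogen bond forms, a carbon-carbon double bond becomes a single bond and a carbon-nitrogen double bond becomes a single bond. Of a structure only the changing bonds, and which of them have an atom in common, decide on membership; 10 non-hydrogen atoms is the largest member's size.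

C4-C9 forms, joining the enamine carbon that bears the hydrogen to the imine carbon. C8-N7 forms, joining the imine nitrogen to the enamine carbon that holds the amino group. In the same step C8-C4 drops to a single bond and C9-N7 drops to a single bond. New in the product is a saturated four-membered ring of one nitrogen and three carbons, an azetidine. C8 now carries two nitrogens, the ring atom N7 and the amino group, beside its methyl group and C4. N7 is a ring amine nitrogen that keeps its hydrogen.

Geometries from B3LYP-D3(BJ)/def2-SVP; on them electronic energies in the gas phase, barriers from the separated molecules. 55.0 kcal/mol at B3LYP/def2-SVP, 47.2 kcal/mol at B3LYP-D3(BJ)/def2-SVP: this step's barrier moves by -7.8 kcal/mol between the two. Its class, 85 steps computed alike, has a median of -7.2 kcal/mol for that change, with eight of ten from -8.4 kcal/mol to -5.9 kcal/mol: this step lies inside that span. The rule to carry over to a next step of this class computed alike: barrier at B3LYP/def2-SVP plus the class's median gives the barrier at B3LYP-D3(BJ)/def2-SVP, within 1.3 kcal/mol for eight of ten or more of the steps counted. With nothing added this step's barriers at B3LYP/def2-SVP and at B3LYP-D3(BJ)/def2-SVP lie 7.8 kcal/mol apart; once the median is added the distance is 0.6 kcal/mol (the sum: 47.8 kcal/mol): within the allowance. This step is itself among the 85 steps counted.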